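`O=c1o[cH:6][cH:2][cH:5][c:7]1C(F)(F)F.CO[C:1]#[C:4]C`

If we change one group on C7, how far does the barrier move, and which feature of the transition state goes with that move? Let us put both reactions on the board. We draw the trifluoromethyl member as `O=c1o[cH:6][cH:2][cH:5][c:7]1C(F)(F)F.CO[C:1]#[C:4]C>>CO[C:1]1=[C:4](C)[C@:7]2(C(F)(F)F)C(=O)O[C@H:6]1[CH:2]=[CH:5]2` and the methoxy member as `CO[c:7]1c(=O)o[cH:6][cH:2][cH:5]1.CO[C:1]#[C:4]C>>CO[C@:7]12C(=O)O[C@H:6]([CH:2]=[CH:5]1)[C:1](OC)=[C:4]2C`. Each starts from a six-membered ring holding one oxygen and a carbonyl group, and C7 stands beside the carbonyl carbon. Both rings meet the same alkyne, `C[C:4]#[C:1]OC`, in which C1 bears a methoxy group and C4 bears a methyl group. Two bonds form, C7-C4 and C6-C1. The varied group sits directly on C7, an atom that gains a bond. C6, the other ring atom that gains a bond, is joined to the ring oxygen.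

What is open? How high is the barrier in each member? Which new bond responds to the change on C7? What charge sits on the reacting carbons?

We begin with the energies. Unless something else is named, an energy here is an electronic energy at ωB97M-V/def2-TZVP on geometries from B3LYP-D3(BJ)/def2-SVP in the gas phase, and a barrier is counted from the separated molecules. Counted that way, from the trifluoromethyl member to the methoxy member the barrier in electronic energy above the separated molecules at ωB97M-V/def2-TZVP//B3LYP-D3(BJ)/def2-SVP in the gas phase goes down by 3.0 kcal/mol, from 23.6 kcal/mol to 20.6 kcal/mol. Beside these two numbers we can write a second pair: the barrier in electronic energy above the separated molecules at B3LYP-D3(BJ)/def2-SVP in the gas phase for the trifluoromethyl member, 15.8 kcal/mol, and that for the methoxy member, 14.9 kcal/mol, are about the same.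

Now we look inside each transition state. By bond order is meant the Wiberg bond order in the IAO basis, by charge the IAO charge, at B3LYP-D3(BJ)/def2-SVP. The transition state is early in both members. The group stands on C7. The bond to ask about next is C7-C4. The two members are about the same in the share of its change in bond order that C7-C4 has made and the charge on C1, all at the transition state. Across the ring lies C6-C1, and we ask how far it has come. The share of its change in bond order that C6-C1 has made at the transition state of the methoxy member, 44%, is smaller than that at the transition state of the trifluoromethyl member, 60%. Within each member we can set the two new bonds side by side. C6-C1 is further along than C7-C4 at the transition state of the trifluoromethyl member, and at the transition state of the methoxy member, C7-C4 is less advanced than C6-C1.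

Where does the step end? Both reactions give a bicyclic product, `CO[C:1]1=[C:4](C)[C@@:7]2(C(F)(F)F)[CH:5]=[CH:2][C@@H:6]1OC2=O` and `CO[C:1]1=[C:4](C)[C@:7]2(OC)[CH:5]=[CH:2][C@H:6]1OC2=O`, in which C5-C2 rises to a double bond, C1-C4 drops from a triple to a double bond, and C2-C6 and C5-C7 drop to single bonds. The reaction energy in electronic energy between the separate, relaxed molecules of the two sides at ωB97M-V/def2-TZVP//B3LYP-D3(BJ)/def2-SVP in the gas phase for the methoxy member, -42.9 kcal/mol, is higher than that for the trifluoromethyl member, -45.4 kcal/mol.

We return to the transition states and their charges. The reacting carbon beside the ring oxygen shows a charge of 0.11 e on C6 at the transition state of the trifluoromethyl member and a charge of 0.09 e on C6 at the transition state of the methoxy member. Next come the two ends of C7-C4. The charge on C7 at the transition state of the trifluoromethyl member, -0.15 e, is more negative than that at the transition state of the methoxy member, 0.15 e. At the alkyne end, the charge on C4 at the transition state of the trifluoromethyl member, -0.03 e, is more positive than that at the transition state of the methoxy member, -0.11 e. Which charge at the transition state goes along with the barrier in this pair?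

In this pair the lower barrier in electronic energy above the separated molecules at ωB97M-V/def2-TZVP//B3LYP-D3(BJ)/def2-SVP in the gas phase goes with the more negative charge on C4 at the transition state.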